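`C/[N:2]=[C:4](\C(F)(F)F)[O:3][c:8]1ccc(C=O)cc1`

A: Start with what sits on the reacting atoms. N2 bears a methyl group and is double-bonded to C4. C4 bears a trifluoromethyl group and is also bonded to O3. O3 links C4 to C8, a carbon of the ring.

B: And the ring itself?

A: The ring is six-membered and carries a formyl group. That group stands on the ring carbon opposite C8. The methyl, trifluoromethyl and formyl groups all keep their places on the other side of the arrow.

B: Then write the change out.

A: The reaction as drawn is `C/[N:2]=[C:4](\C(F)(F)F)[O:3][c:8]1ccc(C=O)cc1>>C[N:2]([C:4](C(F)(F)F)=[O:3])[c:8]1ccc(C=O)cc1`. The step drawn here, read from left to right, is a Chapman rearrangement.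

B: Read the bonds off for me.

A: C8-N2 forms and C8-O3 breaks. O3-C4 rises to a double bond, and C4-N2 drops to a single bond.

B: What are the neighbours of C8 on each side?

A: On the left, C8 is bonded to O3 and two ring carbons. On the right, it is bonded to N2 and the same two ring carbons.

B: Does the chain of N2, C4 and O3 stay intact?

A: Yes. Those three atoms remain linked in that sequence on both sides. What moves is the ring, which C8 carries from O3 to N2. On the right, N2 bears the methyl group, C4 and C8, and O3 is bonded to C4 alone.

B: That leaves the path open. Where does the transition state lie?

A: Let me fix the terms for the bonds: the charges are IAO charges and the bond orders are of Wiberg's kind, in the IAO basis. The transition state lies at 47% of the stretch of the path in which the bonds change, and judged by how far the bond changes have come, the transition state is central.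

B: How high is that point?

A: The level is B3LYP-D3(BJ)/def2-SVP in the gas phase and the energies are given in electronic energy, unless something else is named; a barrier is counted from the minimum at the reactant end of the path. The calculation finds a 40.9 kcal/mol barrier in electronic energy above the minimum at the reactant end of the path at B3LYP-D3(BJ)/def2-SVP in the gas phase. Beside it stands a 41.5 kcal/mol barrier in electronic energy above the minimum at the reactant end of the path at ωB97M-V/def2-TZVP//B3LYP-D3(BJ)/def2-SVP in the gas phase.

B: How many stages does the path have?

A: The path has a single stage.

B: Then the question of timing. Do C8-N2 and C8-O3 change together or one after the other?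

A: C8-N2 is half changed at 47% of the stretch of the path in which the bonds change, and C8-O3 is half changed at 51% of that stretch.

B: Take me to the atoms at the second of those places. What do the two bonds at C8 look like there?

A: Look at C8 and its two partners, N2 and O3: at 51% of the stretch of the path in which the bonds change the electronic energy at B3LYP-D3(BJ)/def2-SVP in the gas phase is 40.5 kcal/mol above the minimum at the reactant end of the path, with C8-N2 at 1.81 Å (bond order 0.57), C8-O3 at 1.75 Å (0.50).

B: Stay with C8. What do its two bonds look like at the close of that stretch?

A: The same two bonds are the ones to read there: at 100% of that stretch the energy is 1.6 kcal/mol, with C8-N2 at 1.49 Å (bond order 0.94), C8-O3 at 2.25 Å (0.04). The point at 100% of that stretch is not the path's end: its energy stands 20.2 kcal/mol above the minimum at the product end of the path. The step has a reaction energy in electronic energy between the minima at the two ends of the path at B3LYP-D3(BJ)/def2-SVP in the gas phase that comes to -18.6 kcal/mol.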